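Bonds to make and break, straight off the drawing: `C[C:9](=[O:7])[C:8](N)=[C:4](C)C>>C[C:9]1=[C:8](N)[C:4](C)(C)[O:7]1`.

In this step a carbon-oxygen bond forms, a carbon-carbon single bond becomes a double bond, a carbon-carbon double bond becomes a single bond and a carbon-oxygen double bond becomes a single bond; the steps of its class, steps that start from one molecule, taken from a public data set and computed anew, all share this pattern of bonds between the same elements. In the steps of one class the same bonds change and the same ones share an atom; the members have at most 9 non-hydrogen atoms.

The reactant is an open-chain methyl ketone: the carbonyl carbon C9 carries O7 through a double bond and also bears one methyl group. C9 is joined by a single bond to C8, and C8 carries an amino group and a double bond to C4. C4 ends the chain with two methyl groups. O7 and C4 stand at the two ends of this four-atom stretch, O7 on C9 and C4 on C8, with no bond between them in the reactant. C4-O7 forms between those ends. C9-O7 drops to a single bond, C8-C9 rises to a double bond, and C8-C4 drops to a single bond. At the saddle point the reacting atoms form a ring of four atoms. The product is an oxete, a four-membered ring closed through O7, with a ring double bond between the methyl-bearing C9 and the amino-bearing C8, and with C4 now a saturated carbon holding O7 and two methyl groups.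

On geometries from B3LYP-D3(BJ)/def2-SVP throughout: electronic energies in the gas phase, with barriers from the minimum at the reactant end of the path. This step's barrier is 51.4 kcal/mol at M06-2X/def2-TZVP and 48.1 kcal/mol at ωB97M-V/def2-TZVP: it moves by -3.3 kcal/mol. In its class, 123 steps computed alike, the same change comes to -2.5 kcal/mol in the median and to between -3.0 kcal/mol and -2.0 kcal/mol in eight of ten: this step lies under the lower end of that span. To estimate the barrier at ωB97M-V/def2-TZVP of a next step computed alike, take its barrier at M06-2X/def2-TZVP, add the median of the class and keep 0.5 kcal/mol as allowance; eight of ten or more of the counted steps lay inside. Taken as it is, this step's barrier at M06-2X/def2-TZVP misses the one at ωB97M-V/def2-TZVP by 3.3 kcal/mol; the sum with the median, 48.9 kcal/mol, is 0.8 kcal/mol off, outside the allowance. The 123 steps counted include this step.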